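The bonds to account for in `[CH2:9]=[CH:7]COc1[c:8]c(-c2ccco2)c(nn1)-c1ccccc1>>[C@H:7]1([c:8]2c(c(nnc2OC1)-c1ccccc1)-c1occc1)[CH2:9]` are C7-C8, which forms, and C9-C7, which falls to a single bond. What happens here is an attack of an aryl radical on an allyl group that makes a five-membered ring. C8 is the ring carbon that carries the unpaired electron in the reactant, and it belongs to a six-membered ring with two adjacent nitrogen atoms. One neighbour of C8 bears the allyloxy oxygen and the other bears a furan ring, while the next ring carbon beyond the furan bears a phenyl group. C7 is the inner alkene carbon, joined to the oxygen-bound methylene group, and C9 is the terminal alkene carbon. In the product, C7 is a member of the new ring and a stereocentre, and C9 is a methylene group outside that ring, carrying the unpaired electron. The drawn structures leave several questions open. How close are C7 and C8 at the saddle point? How far has C9-C7 changed there from its length in the reactant? How large is the barrier, and where does the step finish in energy? For the alkene bond, the computation shows C9-C7 of length 1.32 Å at the start of the path. Next comes C7-C8 measuring 2.29 Å at the transition state, with C9-C7 at 1.34 Å at the transition state. The closed ring has a C7-C8 distance of 1.52 Å in the path's last minimum, with C9-C7 measuring 1.49 Å at the end of the path. Turning to the energies, gas-phase electronic energy is meant, measured from the minimum at the start of the path. A neural network potential named OrbMol v2 yielded structures and energies. The ring closure has a barrier that comes to 3.0 kcal/mol. The energy balance of the step is a -32.9 kcal/mol reaction energy from the first minimum to the last. The path began from a single initial conformer. The potential stands in for ωB97M-V/def2-TZVPD.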